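Notes to self, starting from the drawing. The ring in `CO[C:9]1=[CH:7]C[CH:4]=[CH:3]1` has five members: C7 is double-bonded to C9, C3 is double-bonded to C4, and a methylene carbon links C7 and C4. The methoxy group sits on C9, which is bonded to both C7 and C3. In `[O:6]=[CH:2]CC(F)F`, C2 is double-bonded to O6, carries one hydrogen and bears the difluoroethyl chain.

The labelled step is `CO[C:9]1=[CH:7]C[CH:4]=[CH:3]1.FC(F)C[CH:2]=[O:6]>>CO[C:9]1=[CH:3][C@@H:4]2C[C@H:7]1[C@@H:2](CC(F)F)[O:6]2`. As drawn, from left to right, this step is a hetero-Diels-Alder reaction of a diene with a heterodienophile. C7-C2 and C4-O6 are the new bonds. C9-C3 rises to a double bond. C7-C9, C3-C4 and C2-O6 each drop to a single bond. The reacting atoms form a ring of six atoms, and the transition state is exo.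

The forecaster reasoned that the methoxy group would raise the electron density of the diene. It expected the difluoroethyl group to make C2 somewhat more electrophilic. The forecaster reasoned that a carbonyl would be an intrinsically poorer partner than an alkene, with no Lewis acid to help. It reasoned that the cyclopentadiene ring should still be a favourable diene in geometry and entropy. On the energy of the reaction, the forecaster reasoned that two pi bonds would be traded for two sigma bonds. It expected the strong carbonyl pi bond to be a real loss, since it mistakenly took the new carbon-oxygen single bond to be weaker than a carbon-carbon one, when the two are about equally strong. The forecaster expected the step to release energy on balance.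

So how high is the saddle point? Here the level is ωB97M-V/def2-TZVP//B3LYP-D3(BJ)/def2-SVP in the gas phase, energies are told in electronic energy and a barrier is measured from the separated molecules, save where something else is named. The calculation gives a 15.5 kcal/mol barrier in electronic energy above the separated molecules at ωB97M-V/def2-TZVP//B3LYP-D3(BJ)/def2-SVP in the gas phase. The blind forecast of 28.0 kcal/mol for the barrier in electronic energy above the separated molecules at ωB97M-V/def2-TZVP//B3LYP-D3(BJ)/def2-SVP in the gas phase lies 12.5 kcal/mol over the calculated value.

Next question: counted from where? The two partners also form a complex, and that minimum is a second starting point. Counted from that complex, the same saddle point has an 18.6 kcal/mol barrier in electronic energy above the complex of the two partners at ωB97M-V/def2-TZVP//B3LYP-D3(BJ)/def2-SVP in the gas phase. Counted from the complex of the two partners the barrier in electronic energy at B3LYP-D3(BJ)/def2-SVP in the gas phase is 6.3 kcal/mol higher than counted from the separated molecules. The depth of the complex is no sharp number here: in a double-zeta basis close partners borrow each other's basis functions, and that lowers both the complex and the transition state by a few kcal/mol against the separated molecules.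

Now the level of theory. With the saddle point and the minima on both sides kept as optimised at B3LYP-D3(BJ)/def2-SVP, the barrier in electronic energy above the separated molecules in the gas phase comes to 12.1 kcal/mol at B3LYP-D3(BJ)/def2-SVP, 17.8 kcal/mol at B3LYP/6-31G(d), 15.2 kcal/mol at ωB97X-D/6-311+G(d,p), 17.0 kcal/mol at ωB97X-D/def2-TZVP and 15.5 kcal/mol at ωB97M-V/def2-TZVP. Shift by shift, set against B3LYP-D3(BJ)/def2-SVP, B3LYP/6-31G(d)//B3LYP-D3(BJ)/def2-SVP raises the barrier, counted from the separated molecules, by 5.7 kcal/mol; both barriers are in electronic energy in the gas phase. Likewise, set against B3LYP-D3(BJ)/def2-SVP, ωB97X-D/6-311+G(d,p)//B3LYP-D3(BJ)/def2-SVP raises the barrier, counted from the separated molecules, by 3.1 kcal/mol; both barriers are in electronic energy in the gas phase. And set against B3LYP-D3(BJ)/def2-SVP, ωB97X-D/def2-TZVP//B3LYP-D3(BJ)/def2-SVP raises the barrier, counted from the separated molecules, by 4.9 kcal/mol; both barriers are in electronic energy in the gas phase.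

Last, where the step leads. The path ends with a -12.8 kcal/mol reaction energy in electronic energy between the minima at the two ends of the path at ωB97M-V/def2-TZVP//B3LYP-D3(BJ)/def2-SVP in the gas phase. The same two ends have a -7.5 kcal/mol reaction energy in electronic energy between the minima at the two ends of the path at B3LYP-D3(BJ)/def2-SVP in the gas phase. The free partners and product show a -15.9 kcal/mol reaction energy in electronic energy between the separate, relaxed molecules of the two sides at ωB97M-V/def2-TZVP//B3LYP-D3(BJ)/def2-SVP in the gas phase. The blind forecast of -14.0 kcal/mol for the reaction energy in electronic energy between the separate, relaxed molecules of the two sides at ωB97M-V/def2-TZVP//B3LYP-D3(BJ)/def2-SVP in the gas phase lies 1.9 kcal/mol over the calculated value and counts as a hit.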